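`COC[C@H:5]1[CH:9]=[CH:1][CH2:6][S@@:8](=O)[O:3]1>>COC/[CH:5]=[CH:9]/[CH:1]=[CH2:6].O=[S:8]=[O:3]`

`O=[N+]([O-])c1cccc([C@H:5]2[CH:9]=[CH:1][CH2:6][S@@:8](=O)[O:3]2)c1>>O=[N+]([O-])c1cccc(/[CH:5]=[CH:9]/[CH:1]=[CH2:6])c1.O=[S:8]=[O:3]`

The two reactions drawn here belong to one class: read from left to right, each is a retro-hetero-Diels-Alder loss of sulfur dioxide from a sultine to a diene.

One group on C5 is the single change between the two structures: the methoxymethyl member carries a methoxymethyl group there, the 3-nitrophenyl member a 3-nitrophenyl group. The rest of each reactant is the same six-membered ring, read round as C5, C9, C1, C6, S8, O3. C5 bears one hydrogen and the group, and it is bonded to O3 and C9. C9 and C1 are the two alkene carbons of the ring, C6 is its methylene, and S8 stands between C6 and O3 and carries one oxygen outside the ring. C5 and S8 are both stereocentres.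

In both members two ring bonds break: C6-S8 and C5-O3. C1-C9 drops to a single bond, while C6-C1 and C9-C5 each rise to a double bond, and O3-S8 rises to a double bond.

The group stands directly on C5, one end of the breaking C5-O3 bond. In the methoxymethyl member, a methylene joins C5 to an ether oxygen that bears a methyl. In the 3-nitrophenyl member, a benzene ring is joined to C5 through one of its carbons, with the nitro group meta to that carbon.

S8 departs with O3 and its own outer oxygen as sulfur dioxide. C5, C9, C1 and C6 remain as a four-carbon diene chain, with a methylene end at C6, the group on C5, and the C5-C9 double bond drawn trans.

Two barriers that lie 1.0 kcal/mol or less apart count as too close to call; the numbers compared are electronic energies at B3LYP-D3(BJ)/def2-SVP; the two barriers have the same kind of zero: the reactant at its lowest located minimum; the energies in both media rest on the geometries optimised in the gas phase.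

In the gas phase, the methoxymethyl member has a barrier of 20.9 kcal/mol and the 3-nitrophenyl member one of 17.2 kcal/mol; the gap is 3.7 kcal/mol, and the lower barrier is the 3-nitrophenyl member's.

In a conductor-like polarizable continuum model of acetonitrile the barrier is 20.0 kcal/mol for the methoxymethyl member and 16.5 kcal/mol for the 3-nitrophenyl member; between the two lies a gap of 3.5 kcal/mol, the 3-nitrophenyl member being the lower.

The change from the gas phase to the conductor-like model of acetonitrile moves the methoxymethyl member's barrier by -0.9 kcal/mol and the 3-nitrophenyl member's by -0.7 kcal/mol; with its sign, as the 3-nitrophenyl member's barrier less the methoxymethyl member's, the gap reads -3.7 kcal/mol and then -3.5 kcal/mol: a move of 0.2 kcal/mol.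

Taking the counted pairs of the class together, 240 pairs of 221 reactions, 0.5 kcal/mol is the median size of a barrier's move and 0.3 kcal/mol that of a gap's; eight of ten gaps move by 0.7 kcal/mol or less; the order that is called in the gas phase, in 117 pairs, stands in the conductor-like model of acetonitrile in 109, is turned round in none and is too close to call in 8; this pair is among those counted.

For a further pair of this class, what the gap is in the gas phase serves as the estimate in the conductor-like model of acetonitrile, and eight of ten stay within 0.7 kcal/mol of that; a single barrier moves further, though by less than twice as much: 0.5 kcal/mol in the median against 0.3 kcal/mol; what is counted is what the change of medium does to a pair's gap, not the error of the continuum model.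

Worked on this pair: a move of 0.2 kcal/mol, within the allowance of 0.7 kcal/mol; the order of the two holds, with the 3-nitrophenyl member the lower in the gas phase as in the conductor-like model of acetonitrile.

How often such an estimate holds was counted on some computed cases of the class; for further cases it may hold less often.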